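Start with the structures as drawn: `c1(/C=C/c2ccccc2)n(C[N:7](CC)CC)c2c(cccc2)n1.C=C[CH2:4][Br:9]>>c1cccc(/C=C/c2nc3ccccc3n2C[N+:7](CC)(CC)[CH2:4]C=C)c1.[Br-:9]`.

N7 is a tertiary nitrogen. It carries two ethyl groups and a methylene group, and that methylene is joined to a ring nitrogen of a fused bicyclic ring. The same ring bears a phenyl-substituted alkene side chain. C4 is a methylene carbon with two neighbours besides its hydrogens: Br9 and a vinyl group.

The drawing shows an SN2 attack on an alkyl halide by a tertiary amine.

Which bonds have to change? N7-C4 forms and C4-Br9 breaks. Every other bond is drawn the same on both sides. In the product N7 bears a formal positive charge and four carbon substituents, and Br9 stands alone as bromide.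

How far apart are the reacting atoms at the transition state? The reactant has C4-Br9 at 1.96 Å at the reactant end. The transition state shows 1.97 Å for N7-C4 and 2.60 Å for C4-Br9 in the transition state, and the product has N7-C4 at 1.52 Å at the product end of the path.

How much of each bond is present at the transition state? Here the charges and the Wiberg bond orders come from GFN2-xTB. The saddle point carries an N7-C4 bond order of 0.36 at the transition state and a C4-Br9 bond order of 0.43.

Which of the two molecules gives up charge, and which takes it up? In the calculation, the substrate has given up charge at the transition state, and the allyl bromide has taken up charge at the saddle point.

How high is the barrier of this step?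

The origin of both energies and geometries is OrbMol v2 (a neural network potential). For the energy, barriers start from the two partners' complex, in gas-phase free energy (low modes treated after Grimme, 1 atm and 298 K), if nothing else is said. The calculation gives this step a 32.3 kcal/mol barrier. The path was followed from a single initial conformer. The potential approximates ωB97M-V in def2-TZVPD.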